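Two bonds have to be made and none has to break in `C[c:4]1[n:11][n:1][cH:6][n:7][n:8]1.CN(C)/[CH:10]=[CH:3]/C#N>>CN(C)[C@H:10]1[C@@H:6]2[N:1]=[N:11][C@@:4](C)([N:8]=[N:7]2)[C@@H:3]1C#N`: the new bonds are C4-C3 and C6-C10. The step drawn here, read from left to right, is a Diels-Alder reaction of an azine with an alkene. The ring of `C[c:4]1[n:11][n:1][cH:6][n:7][n:8]1` has six atoms, C4, N11, N1, C6, N7 and N8, with a methyl group on C4 and a hydrogen on C6. The partner `CN(C)/[CH:10]=[CH:3]/C#N` carries a dimethylamino group on C10 and a cyano group on C3. C3-C10 drops to a single bond. The ring bonds C4-N8, N7-C6, C4-N11 and N1-C6 drop to a single bond each, while N8-N7 and N11-N1 each rise to a double bond. The product is bicyclic, with C4 and C6 as bridgeheads.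

The saddle point and the minima on both sides were optimised at B3LYP-D3(BJ)/def2-SVP in the gas phase, and every other level here is a single point on those structures. How high is the barrier at each level? What reaction energy goes with each? How far does each level stand from the level of the geometry? What follows is electronic energy at B3LYP-D3(BJ)/def2-SVP in the gas phase wherever nothing else is named, with each barrier counted from the separated molecules.

The step has to pass a barrier above the separated molecules, in electronic energy at B3LYP-D3(BJ)/def2-SVP in the gas phase that comes to 14.2 kcal/mol. The first single point returns a barrier above the separated molecules, in electronic energy at B3LYP-D3(BJ)/def2-TZVP//B3LYP-D3(BJ)/def2-SVP in the gas phase that comes to 18.4 kcal/mol. Next in the series stands a barrier above the separated molecules, in electronic energy at PBE0-D3(BJ)/def2-TZVP//B3LYP-D3(BJ)/def2-SVP in the gas phase that comes to 14.2 kcal/mol. A further functional enters with a barrier above the separated molecules, in electronic energy at M06-2X/6-311+G(d,p)//B3LYP-D3(BJ)/def2-SVP in the gas phase that comes to 15.0 kcal/mol. Its partner level, with another basis set, returns a barrier above the separated molecules, in electronic energy at M06-2X/def2-TZVP//B3LYP-D3(BJ)/def2-SVP in the gas phase that comes to 18.6 kcal/mol. The series closes with a barrier above the separated molecules, in electronic energy at ωB97X-D/def2-TZVP//B3LYP-D3(BJ)/def2-SVP in the gas phase that comes to 20.5 kcal/mol.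

Now the two ends of the path, in the same order of levels. The step starts from a reaction energy of -4.6 kcal/mol between the separate, relaxed molecules of the two sides, in electronic energy at B3LYP-D3(BJ)/def2-SVP in the gas phase. The first single point brings a reaction energy of 0.2 kcal/mol between the separate, relaxed molecules of the two sides, in electronic energy at B3LYP-D3(BJ)/def2-TZVP//B3LYP-D3(BJ)/def2-SVP in the gas phase. Next stands a reaction energy of -9.7 kcal/mol between the separate, relaxed molecules of the two sides, in electronic energy at PBE0-D3(BJ)/def2-TZVP//B3LYP-D3(BJ)/def2-SVP in the gas phase. The following level brings a reaction energy of -10.2 kcal/mol between the separate, relaxed molecules of the two sides, in electronic energy at M06-2X/6-311+G(d,p)//B3LYP-D3(BJ)/def2-SVP in the gas phase. Its partner level brings a reaction energy of -6.3 kcal/mol between the separate, relaxed molecules of the two sides, in electronic energy at M06-2X/def2-TZVP//B3LYP-D3(BJ)/def2-SVP in the gas phase. The series closes with a reaction energy of -5.6 kcal/mol between the separate, relaxed molecules of the two sides, in electronic energy at ωB97X-D/def2-TZVP//B3LYP-D3(BJ)/def2-SVP in the gas phase.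

The barriers can now be read as shifts, level by level. In the calculation, set against B3LYP-D3(BJ)/def2-SVP, B3LYP-D3(BJ)/def2-TZVP//B3LYP-D3(BJ)/def2-SVP raises the barrier, counted from the separated molecules, by 4.2 kcal/mol, both in electronic energy in the gas phase. Next, set against B3LYP-D3(BJ)/def2-SVP, PBE0-D3(BJ)/def2-TZVP//B3LYP-D3(BJ)/def2-SVP moves the barrier, counted from the separated molecules, by 0.0 kcal/mol, which counts as about the same, both in electronic energy in the gas phase. For the following level, set against B3LYP-D3(BJ)/def2-SVP, M06-2X/6-311+G(d,p)//B3LYP-D3(BJ)/def2-SVP moves the barrier, counted from the separated molecules, by 0.8 kcal/mol, which counts as about the same, both in electronic energy in the gas phase. With the other basis set, set against B3LYP-D3(BJ)/def2-SVP, M06-2X/def2-TZVP//B3LYP-D3(BJ)/def2-SVP raises the barrier, counted from the separated molecules, by 4.4 kcal/mol, both in electronic energy in the gas phase. To close the series, set against B3LYP-D3(BJ)/def2-SVP, ωB97X-D/def2-TZVP//B3LYP-D3(BJ)/def2-SVP raises the barrier, counted from the separated molecules, by 6.3 kcal/mol, both in electronic energy in the gas phase.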